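A: How high is the barrier for this molecule?

B: Take the drawing first: `Oc1ccc([CH2:8][CH:1]2[CH2:2][CH2:6][N:5]([CH2:7]C#Cc3ccccc3)[CH2:3][CH2:4]2)cc1`.

A: I see a saturated ring running C2-C6-N5-C3-C4-C1, with C1 bonded back to C2. N5 and C1 face each other across it.

B: And what hangs on those atoms?

A: N5 carries C7, a methylene that leads to an alkyne and on to a phenyl ring. C1 carries C8, a methylene joined to a benzene ring with a hydroxyl group at its far end.

B: Two arms, then, each ending in an aromatic ring, and the remaining ring atoms carry hydrogens only. The drawing leaves open where the ring goes, how the arms stand and what the motion costs. What moves?

A: The step is a piperidine ring leaving its chair.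

B: How far does it travel?

A: The step stops short of the other chair, which was not computed.

B: Which way do the arms point at the start?

A: In the chair, C7 on N5 is equatorial and C8 on C1 is equatorial.

B: What are the resting shapes on this path?

A: The two minima are a chair and a boat-like form.

B: Does N5 change its shape along the way?

A: At the saddle point the sum of the three bond angles at N5 comes to 345°; it is about 335° in the chair and about 345° in the boat-like form.

B: And how deep does the ring pucker?

A: The ring's puckering amplitude moves from 0.57 Å through 0.60 Å at the saddle point to 0.72 Å.

B: Now the energies. On what footing do they stand?

A: All of this is for the gas phase, in electronic energy, with barriers taken from the minimum where the turn starts. The neural network potential OrbMol v2 stands in for ωB97M-V/def2-TZVPD throughout; only one starting conformer was followed.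

B: Then what is the height I asked about?

A: The path crosses a saddle point 10.1 kcal/mol above the start.

B: Where does it come to rest?

A: The end lies 5.5 kcal/mol above the start.

B: And from that resting place?

A: The boat-like form sits behind a barrier of 4.6 kcal/mol for the way back.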